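We put the step on the board: `CC(=O)/[CH:7]=[CH:2]/[CH:6]=[CH2:8].COC(=O)C[CH:9]=[O:1]>>COC(=O)C[C@H:9]1[CH2:8][CH:6]=[CH:2][C@H:7](C(C)=O)[O:1]1`. Let us start with what sits on and next to the reacting atoms. C7 stands at one end of the chain of four carbons and carries the acetyl group. C8 stands at the other end and is a methylene end with no substituent. In the second molecule, C9 is the aldehyde carbon, double-bonded to O1, and a methylene group joins it to the methyl ester group.

As drawn, from left to right, this step is a hetero-Diels-Alder reaction of a diene with a heterodienophile.

Now we read off the bonds. Two bonds form: C8-C9 is a new bond, and C7-O1 is a new bond. C6-C2 rises to a double bond. C8-C6 drops to a single bond, C2-C7 drops to a single bond, and C9-O1 drops to a single bond. The product holds a six-membered ring made of C9, C8, C6, C2, C7 and O1.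

The saddle point and the minima on both sides are optimised at B3LYP-D3(BJ)/def2-SVP, and every other level is a single point on those geometries. At this saddle point, the reacting atoms form a ring of six atoms, and its shape is exo, with the acetyl carbonyl group s-trans to the reacting C2-C7 double bond. So we have two open questions on the board. How high is the barrier at each level? And how far does that number differ from one level to the next?

For everything on the board, energies are given in electronic energy at B3LYP-D3(BJ)/def2-SVP in the gas phase and a barrier is counted from the separated molecules, unless something else is named.

We take the shifts one level at a time, starting with the level that shares its basis set with the reference. With B3LYP-D3(BJ)/def2-SVP as the reference, PBE0-D3(BJ)/def2-SVP//B3LYP-D3(BJ)/def2-SVP gives a barrier, counted from the separated molecules, that is 1.5 kcal/mol lower, in electronic energy in the gas phase.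

Next we keep that basis set and change the functional. With B3LYP-D3(BJ)/def2-SVP as the reference, ωB97X-D/def2-SVP//B3LYP-D3(BJ)/def2-SVP gives a barrier, counted from the separated molecules, that is 4.0 kcal/mol higher, in electronic energy in the gas phase.

Then we keep that functional and change the basis set. With B3LYP-D3(BJ)/def2-SVP as the reference, ωB97X-D/6-311+G(d,p)//B3LYP-D3(BJ)/def2-SVP gives a barrier, counted from the separated molecules, that is 7.8 kcal/mol higher, in electronic energy in the gas phase.

Now we write the barriers themselves in the same order. The reference entry is a barrier of 17.0 kcal/mol in electronic energy above the separated molecules at B3LYP-D3(BJ)/def2-SVP in the gas phase. Beneath it we write a barrier of 15.5 kcal/mol in electronic energy above the separated molecules at PBE0-D3(BJ)/def2-SVP//B3LYP-D3(BJ)/def2-SVP in the gas phase. The next line on the board is a barrier of 21.0 kcal/mol in electronic energy above the separated molecules at ωB97X-D/def2-SVP//B3LYP-D3(BJ)/def2-SVP in the gas phase. The last line is a barrier of 24.8 kcal/mol in electronic energy above the separated molecules at ωB97X-D/6-311+G(d,p)//B3LYP-D3(BJ)/def2-SVP in the gas phase.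

What about the two ends of the step, the separated molecules and the ring? The reference level has a reaction energy that comes to -27.4 kcal/mol in electronic energy between the separate, relaxed molecules of the two sides at B3LYP-D3(BJ)/def2-SVP in the gas phase. Beneath it stands a reaction energy that comes to -35.9 kcal/mol in electronic energy between the separate, relaxed molecules of the two sides at PBE0-D3(BJ)/def2-SVP//B3LYP-D3(BJ)/def2-SVP in the gas phase. The next line holds a reaction energy that comes to -33.6 kcal/mol in electronic energy between the separate, relaxed molecules of the two sides at ωB97X-D/def2-SVP//B3LYP-D3(BJ)/def2-SVP in the gas phase. The board closes with a reaction energy that comes to -27.2 kcal/mol in electronic energy between the separate, relaxed molecules of the two sides at ωB97X-D/6-311+G(d,p)//B3LYP-D3(BJ)/def2-SVP in the gas phase.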